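`COCc1cccc[c:3]1[O:4][C:9](C)=[S:2]`

C3 is a carbon of the aryl ring, and the ring carbon next to it bears a methoxymethyl group. C3 is bonded to O4, and O4 leads to C9, which carries a methyl group and a double bond to S2. The step is drawn as `COCc1cccc[c:3]1[O:4][C:9](C)=[S:2]>>COCc1cccc[c:3]1[S:2][C:9](C)=[O:4]`. The step drawn here, read from left to right, is a 1,3 shift of an aryl group from oxygen to sulfur in O-aryl thiono compounds. Read from the two structures, C3-S2 forms and C3-O4 breaks. In the same step O4-C9 rises to a double bond and C9-S2 drops to a single bond. The methyl group and the methoxymethyl group keep all their drawn bonds, and the ring stays intact. C3 therefore changes one partner for another, while C9 stays bonded to both O4 and S2. Several questions are open. How long are the two bonds at C3 at the saddle point, and how far has each come? Where does that point lie between reactant and product? Which atoms change their charge on the way there? How high is the climb, and where does the step end?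

The optimised saddle point has a single imaginary frequency of 562i cm-1 and lengths of 2.30 Å for C3-S2 and 1.87 Å for C3-O4 at the transition state. For comparison, the drawn ends of these bonds have C3-O4 at 1.39 Å at the reactant end of the path and C3-S2 at 1.79 Å at the product end of the path. Which bond carries the motion of the imaginary mode? Of the stretching of the two forming and breaking bonds in the imaginary mode, C3-O4 makes up 73%. Bond orders are Wiberg bond orders in the IAO basis and charges are IAO charges. The calculation finds C3-S2 with a bond order of 0.54 at the transition state and C3-O4 with a bond order of 0.44. C3-S2 stands at 52% of its change in bond order, and C3-O4 stands at 55% of its change in bond order. At the transition state, C3-O4 and C3-S2 are about equally far along. Around C9, the saddle point has O4-C9 with a bond order of 1.48 at the transition state and C9-S2 with a bond order of 1.37. As for its place on the path, the two forming and breaking bonds have made 54% of their change in bond order on average, and this is a central transition state. The path runs in one stage.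

The charges come next, atom by atom. Oxygen pairs O4 with a charge of -0.27 e at the reactant end of the path with O4 with a charge of -0.35 e at the transition state. Sulfur pairs S2 with a charge of -0.16 e at the reactant end of the path with S2 with a charge of -0.05 e at the transition state. The migrating ring carbon pairs C3 with a charge of 0.19 e at the reactant end of the path with C3 with a charge of 0.15 e at the transition state.

The energies remain. Unless something else is named, barriers are counted from the minimum at the reactant end of the path and given in electronic energy, in the gas phase, at B3LYP-D3(BJ)/def2-SVP. The climb to the saddle point comes out as a barrier of 40.1 kcal/mol in electronic energy above the minimum at the reactant end of the path at B3LYP-D3(BJ)/def2-SVP in the gas phase. The step ends with a -11.7 kcal/mol reaction energy in electronic energy between the minima at the two ends of the path at B3LYP-D3(BJ)/def2-SVP in the gas phase.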